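A ketone carbonyl and a primary amide carbonyl stand at the two ends of the four-carbon stretch that reacts in this step: `C[C:3](=O)[CH2:6][CH2:9][C:2](N)=O>>[CH2:9]=[CH2:6].C[C:3](=O)[C:2](N)=O`. What is called its class here: steps of two public data sets, computed anew, whose bonds form, break and change in order between the same elements and in the same pattern as this one's. The reactant `C[C:3](=O)[CH2:6][CH2:9][C:2](N)=O` is one open-chain molecule with no ring. C3 is the ketone carbon: it carries the carbonyl oxygen and a methyl group, and its third neighbour is the methylene carbon C6. C2 is the amide carbon: it carries the carbonyl oxygen and the amino group, and its third neighbour is the methylene carbon C9. C6 and C9 are joined to each other by a single bond and each bears two hydrogens, with no heteroatom and no branch on either of them. The carbon chain from C3 to C2 therefore runs through a two-carbon bridge. Every bond that changes joins carbon to carbon, and the methyl group, the two carbonyl oxygens and the amino group stay on their carbons. Two bonds break: C6-C3 breaks and C9-C2 breaks. One bond forms: C2-C3 forms between the two carbonyl carbons. C9-C6 rises to a double bond. At the saddle point the reacting atoms C2, C3, C6 and C9 form a ring of four atoms. One molecule gives two. The two methylene carbons leave as ethene, `C=C`, and the new bond C2-C3 places the ketone and amide carbonyl groups on adjacent carbons in `CC(=O)C(N)=O`.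
Barriers from the minimum at the reactant end of the path, in electronic energy, in the gas phase, on geometries optimised at B3LYP-D3(BJ)/def2-SVP. At B3LYP/def2-SVP this step's barrier is 89.7 kcal/mol, at B3LYP-D3(BJ)/def2-SVP 88.1 kcal/mol: a move by -1.6 kcal/mol. The 413 steps of its class computed alike show -0.5 kcal/mol in the median for that change, eight of ten between -1.3 kcal/mol and +0.1 kcal/mol: this step lies under the lower end of that span. The class's median move, -0.5 kcal/mol, is small: what counts on a next step of this class computed alike is the allowance: the barrier at B3LYP/def2-SVP with the median added came within 0.8 kcal/mol of the barrier at B3LYP-D3(BJ)/def2-SVP in eight of ten or more of these steps. For this step the sum is 89.2 kcal/mol and the barrier at B3LYP-D3(BJ)/def2-SVP 88.1 kcal/mol: 1.1 kcal/mol apart, outside the allowance; taken as it is, the barrier at B3LYP/def2-SVP misses that at B3LYP-D3(BJ)/def2-SVP by 1.6 kcal/mol; this step is itself among the 413 steps counted.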